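The forecaster saw the two drawn structures, the list of bonds that change, the level and the medium; it saw no energy, no distance and no bond order from the calculation. The reactant is `C[C@@:5](C1OCCO1)([CH2:8][CH:1]=[CH2:9])[CH:3]=[CH2:4]` and the product is `C/[C:5](C1OCCO1)=[CH:3]\[CH2:4][CH2:9][CH:1]=[CH2:8]`. In the reactant, C5 carries four carbon substituents: a methyl group, a five-membered ring that holds two oxygen atoms, the allyl arm that begins at C8, and the vinyl arm that begins at C3. The allyl arm runs from C8 through C1 to the methylene end C9. The vinyl arm runs from C3 to the methylene end C4. On the way to the product C9-C4 forms and C8-C5 breaks. C1-C8 rises to a double bond and C5-C3 rises to a double bond. C9-C1 drops to a single bond and C3-C4 drops to a single bond. The six labelled atoms thus make up a closed loop of bonds that change, and the carbon skeleton outside that loop stays as drawn.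

The forecaster reasoned that the substituents on C5 would help to spread partial radical or cationic character at that atom. It reasoned that substituents at the carbon of the breaking bond should let that bond stretch out at the saddle point. The breaking bond was therefore expected to be noticeably longer than the forming one. The forecaster argued that the fully substituted C5 would raise the energy of the reactant and stabilise the transition state, so that the barrier should lie under that of an unsubstituted hexadiene. The forecaster judged that one bond would be stretched and the other advanced toward its final length, and with a product expected to lie lower in energy it concluded that the transition state would be central.

In the calculation the reacting atoms form a ring of six atoms in a chair shape at the saddle point, and the path runs in one stage. The motion across the saddle point belongs to a single imaginary frequency of 479i cm-1. The new bond comes up for inspection now. The optimised saddle point has a C9-C4 distance of 2.13 Å at the transition state, against a C9-C4 distance of 1.55 Å at the product end of the path. On this distance, the blind forecast of 2.02 Å for C9-C4 at the transition state is 0.11 Å shorter than the calculated value and counts as a hit. The bond from C5 to the allyl arm starts from a C8-C5 distance of 1.56 Å at the reactant end of the path and reaches a C8-C5 distance of 2.12 Å at the transition state. The forecast of 2.20 Å for C8-C5 is 0.08 Å longer than the calculated value and counts as a hit.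

The distances say where the atoms are; how much bonding remains between them is a separate question. For that question, bond orders are Wiberg bond orders in the IAO basis and charges are IAO charges, at B3LYP-D3(BJ)/def2-SVP. The two sigma bonds appear as C9-C4 with a bond order of 0.44 at the transition state and C8-C5 with a bond order of 0.44. Within the allyl arm the calculation finds C1-C8 with a bond order of 1.44 and C9-C1 with a bond order of 1.46. Within the vinyl arm stand C5-C3 with a bond order of 1.38 and C3-C4 with a bond order of 1.47. Expressed as progress, C9-C4 stands at 45% of its change in bond order, and C8-C5 stands at 54% of its change in bond order. Over both bonds, the two forming and breaking bonds have made 50% of their change in bond order on average. As to the place of the saddle point along the path, the blind forecast that the transition state would be central holds: the saddle point is central.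

What remains is the height of the climb. By convention, barriers are counted from the minimum at the reactant end of the path; unless something else is named they are given in free energy (low modes after Grimme, 1 M), in the gas phase, at ωB97M-V/def2-TZVP//B3LYP-D3(BJ)/def2-SVP. The two ends of the path are linked by a reaction energy in free energy (low modes after Grimme, 1 M) between the minima at the two ends of the path at ωB97M-V/def2-TZVP//B3LYP-D3(BJ)/def2-SVP in the gas phase that comes to -0.8 kcal/mol. The chair saddle point stands for a barrier in free energy (low modes after Grimme, 1 M) above the minimum at the reactant end of the path at ωB97M-V/def2-TZVP//B3LYP-D3(BJ)/def2-SVP in the gas phase that comes to 38.1 kcal/mol. For this energy, the blind forecast of 30.0 kcal/mol for the barrier in free energy (low modes after Grimme, 1 M) above the minimum at the reactant end of the path at ωB97M-V/def2-TZVP//B3LYP-D3(BJ)/def2-SVP in the gas phase lies 8.1 kcal/mol under the calculated value.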